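`[Br-:8].C[CH2:1][Br:6]`

Both reactions are identity exchanges in which a bromide ion, Br8, attacks a methylene carbon, C1, that carries a bromine, Br6. In each the Br8-C1 bond forms and the C1-Br6 bond breaks, and the product is the starting bromide again with the two halogens exchanged. The ethyl case is `[Br-:8].C[CH2:1][Br:6]>>C[CH2:1][Br:8].[Br-:6]` and the 4-methylbenzyl case is `[Br-:8].Cc1ccc([CH2:1][Br:6])cc1>>Cc1ccc([CH2:1][Br:8])cc1.[Br-:6]`.

The single change is the group attached to C1 beside the two hydrogens: a methyl group in one substrate, a para-tolyl ring in the other. It sits directly on the atom that takes up one bond and gives up another. What does this exchange of neighbour do to the barrier? How are the two carbon-bromine contacts arranged at each saddle point, and how evenly do they change?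

For what comes next, energies are given in electronic energy at ωB97M-V/def2-TZVP//B3LYP-D3(BJ)/ma-def2-SVP (with p functions on hydrogen) in a conductor-like polarizable continuum model of acetonitrile, unless something else is named, and a barrier is counted from the complex of the two partners; the geometries were optimised in that medium too. According to the computed energies, going from the ethyl member to the 4-methylbenzyl member lowers the barrier in electronic energy above the complex of the two partners at ωB97M-V/def2-TZVP//B3LYP-D3(BJ)/ma-def2-SVP (with p functions on hydrogen) in a conductor-like polarizable continuum model of acetonitrile by 4.7 kcal/mol, from 21.5 kcal/mol to 16.8 kcal/mol. As to where the step ends, the reaction energy in electronic energy between the minima at the two ends of the path at ωB97M-V/def2-TZVP//B3LYP-D3(BJ)/ma-def2-SVP (with p functions on hydrogen) in a conductor-like polarizable continuum model of acetonitrile for the ethyl member, 0.0 kcal/mol, and that for the 4-methylbenzyl member, 0.0 kcal/mol, are about the same.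

The transition states can now be examined bond by bond. The varied group stands on C1, which is bound to the leaving bromine in the substrate as drawn. For that contact, the optimised structures show that C1-Br6 at the transition state of the 4-methylbenzyl member, 2.75 Å, is longer than that bond at the transition state of the ethyl member, 2.63 Å. For the incoming bromide, Br8-C1 at the transition state of the 4-methylbenzyl member, 2.76 Å, is longer than that bond at the transition state of the ethyl member, 2.63 Å. Within the ethyl saddle point, Br8-C1 at the transition state of the ethyl member, 2.63 Å, and C1-Br6, 2.63 Å, are about the same. Within the other, Br8-C1 at the transition state of the 4-methylbenzyl member, 2.76 Å, and C1-Br6, 2.75 Å, are about the same.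

Lengths are one description of the saddle point; the extent of electronic reorganisation is another. Here bond orders are Wiberg bond orders in the IAO basis, at B3LYP-D3(BJ)/ma-def2-SVP (with p functions on hydrogen). On this count, the mean share of their change in bond order that the two forming and breaking bonds have made at the transition state of the ethyl member, 50%, and that at the transition state of the 4-methylbenzyl member, 50%, are about the same, and the transition state is central in both members. Which of the two bonds has come further in each case? In the analysis of bond orders, at the transition state of the ethyl member, Br8-C1 is less advanced than C1-Br6, and at the transition state of the 4-methylbenzyl member, C1-Br6 is further along than Br8-C1. How evenly the two changes are shared is given by a separate index: the synchronicity at the transition state of the ethyl member, 0.82, is larger than that at the transition state of the 4-methylbenzyl member, 0.63.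

Does the Br8-C1 distance at the transition state go along with the barrier in this pair?

In this pair the lower barrier in electronic energy above the complex of the two partners at ωB97M-V/def2-TZVP//B3LYP-D3(BJ)/ma-def2-SVP (with p functions on hydrogen) in a conductor-like polarizable continuum model of acetonitrile goes with the longer Br8-C1 distance at the transition state.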